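Take this step and read the groups on its reacting atoms straight from the drawing: `C=[C:2]1[C-:3](N)[C@@H:8](C)[N@@H+:7]1N>>C=[C:2](/[C:3](N)=[CH:8]\C)[NH:7]N`. The steps of one class all share one pattern of changing bonds between the same elements; in this step a carbon-nitrogen bond breaks and a carbon-carbon single bond becomes a double bond; the members are steps that start from one molecule, taken from a public data set and computed anew. Of a structure only the changing bonds, and which of them have an atom in common, decide on membership; 10 non-hydrogen atoms is the largest member's size.

Start with the reactant, where C2, C3, C8 and N7 make up a four-membered ring. What hangs on C2? A methylene end, joined to it by a double bond outside the ring. Now look at C3: it bears an amino group and the formal negative charge, with no hydrogen on it. Its neighbour C8 bears a methyl group and one hydrogen. And N7? It carries the formal positive charge, one hydrogen and an amino group, and it is bonded to both C2 and C8. You have a neutral molecule, then, with two opposite formal charges on ring atoms that share no bond.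

Which bonds change as drawn? N7-C8 breaks, and that opens the ring, while C3-C8 rises to a double bond. What do you get? The product is an open chain, neutral at every atom, with its new double bond at C3-C8, and N7 is now a neutral nitrogen attached to C2 alone among the carbons.

The geometries come from B3LYP-D3(BJ)/def2-SVP; the barriers, electronic energies in the gas phase, count from the minimum at the reactant end of the path. -0.4 kcal/mol: by so much this step's barrier moves from M06-2X/def2-TZVP, 13.1 kcal/mol, to ωB97M-V/def2-TZVP, 12.7 kcal/mol. In its class, 87 steps computed alike, the same change comes to -0.9 kcal/mol in the median and to between -1.5 kcal/mol and -0.3 kcal/mol in eight of ten: this step lies inside that span. The barrier at ωB97M-V/def2-TZVP of a next step computed alike is estimated by its barrier at M06-2X/def2-TZVP with the class's median added, give or take 0.6 kcal/mol: in the class itself that held for eight of ten or more of the steps. Left as it stands, this step's 13.1 kcal/mol at M06-2X/def2-TZVP lies 0.4 kcal/mol from its barrier at ωB97M-V/def2-TZVP; with the median added the sum reads 12.2 kcal/mol and misses by 0.5 kcal/mol: within the allowance; on this step the median added makes the miss larger, not smaller. This step belongs to the 87 steps counted.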